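In `CCC[c:4]1[cH:9][cH:10][cH:13][c:5]([O:2][CH2:6][CH:8]=[CH2:1])[cH:7]1>>CCC[C:4]1=[CH:7][C:5](=[O:2])[C@@H:13]([CH2:1][CH:8]=[CH2:6])[CH:10]=[CH:9]1`, the bond C13-C1 has to form and the bond O2-C6 has to break. The step drawn here, read from left to right, is a Claisen-type [3,3]-sigmatropic rearrangement of an allyl vinyl or allyl aryl ether, sulfide or amine. The two structures show what else has to change. O2 is bonded to the ring carbon C5 and carries the allyl chain C6, C8, C1, and the propyl group stands on C4. C5 has two ring neighbours, C7 and C13, and the new bond goes to C13. C5-O2 rises to a double bond, C6-C8 rises to a double bond and C8-C1 drops to a single bond, so the allyl chain ends up attached through C1. In the ring, C10-C9 rises to a double bond and C4-C7 rises to a double bond. C13 now bears both its hydrogen and the allyl group, and the benzene ring has become a cyclohexadienone. The transition state holds a ring of six atoms in the chair shape, and a bond that changes lies outside that ring.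

How high is the saddle point of this step? From which minimum does the count start, and how far does the number move with the level of theory and the medium? Energies are given in electronic energy at ωB97M-V/def2-TZVP//B3LYP-D3(BJ)/def2-SVP in the gas phase and a barrier is counted from the reactant at its lowest located minimum, unless something else is named. The calculation gives a barrier of 40.3 kcal/mol above the reactant at its lowest located minimum, in electronic energy at ωB97M-V/def2-TZVP//B3LYP-D3(BJ)/def2-SVP in the gas phase. The path also has a minimum of its own at the reactant end, and this is a second starting point. From this minimum the count comes to a barrier of 39.9 kcal/mol above the minimum at the reactant end of the path, in electronic energy at ωB97M-V/def2-TZVP//B3LYP-D3(BJ)/def2-SVP in the gas phase.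

The same geometries can carry other levels of theory. With the saddle point and the minima on both sides kept as optimised at B3LYP-D3(BJ)/def2-SVP, the barrier in electronic energy above the reactant at its lowest located minimum in the gas phase comes to 34.4 kcal/mol at B3LYP-D3(BJ)/def2-SVP, 39.8 kcal/mol at M06-2X/6-311+G(d,p), 37.6 kcal/mol at PBE0-D3(BJ)/def2-SVP, 42.1 kcal/mol at ωB97X-D/def2-SVP and 40.3 kcal/mol at ωB97M-V/def2-TZVP. How far does each of these levels stand from the one that supplied the geometries? Set against B3LYP-D3(BJ)/def2-SVP, M06-2X/6-311+G(d,p)//B3LYP-D3(BJ)/def2-SVP raises the barrier, counted from the reactant at its lowest located minimum, by 5.4 kcal/mol; both barriers are in electronic energy in the gas phase. Likewise, set against B3LYP-D3(BJ)/def2-SVP, PBE0-D3(BJ)/def2-SVP//B3LYP-D3(BJ)/def2-SVP raises the barrier, counted from the reactant at its lowest located minimum, by 3.2 kcal/mol; both barriers are in electronic energy in the gas phase. The third comparison runs the same way: set against B3LYP-D3(BJ)/def2-SVP, ωB97X-D/def2-SVP//B3LYP-D3(BJ)/def2-SVP raises the barrier, counted from the reactant at its lowest located minimum, by 7.7 kcal/mol; both barriers are in electronic energy in the gas phase.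

At B3LYP-D3(BJ)/def2-SVP, in electronic energy, a conductor-like polarizable continuum model of acetonitrile in place of the gas phase lowers the barrier, counted from the reactant at its lowest located minimum, by 1.6 kcal/mol. With the second model of that medium, at B3LYP-D3(BJ)/def2-SVP, in electronic energy, the SMD (solvation model based on density) continuum model of acetonitrile in place of the gas phase moves the barrier, counted from the reactant at its lowest located minimum, by 0.9 kcal/mol: the two values count as about the same. For the other medium, at B3LYP-D3(BJ)/def2-SVP, in electronic energy, a conductor-like polarizable continuum model of toluene in place of the gas phase moves the barrier, counted from the reactant at its lowest located minimum, by 0.9 kcal/mol: the two values count as about the same. Its second model gives a like comparison: at B3LYP-D3(BJ)/def2-SVP, in electronic energy, the SMD (solvation model based on density) continuum model of toluene in place of the gas phase moves the barrier, counted from the reactant at its lowest located minimum, by 0.5 kcal/mol: the two values count as about the same.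

Where does the path lead, once O2-C6 is gone? The step has an 11.5 kcal/mol reaction energy between the minima at the two ends of the path, in electronic energy at B3LYP-D3(BJ)/def2-SVP in the gas phase. The step has a 10.0 kcal/mol reaction energy between the minima at the two ends of the path, in electronic energy at ωB97M-V/def2-TZVP//B3LYP-D3(BJ)/def2-SVP in the gas phase.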